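`[CoH:1]<-1(<-[C-]#[O+])(<-[C-:5]#[O+])(<-[CH2:4]=[CH:6]1C(C)(C1=C(C(c2c(cccc2)C1=O)=O)O)C)<-[P:3](c1ccccc1)(C)C`

Which bonds change in this cobalt hydride, whose alkene C4-C6 stands on a side chain ending in a hydroxynaphthoquinone? Here is the step: `[CoH:1]<-1(<-[C-]#[O+])(<-[C-:5]#[O+])(<-[CH2:4]=[CH:6]1C(C)(C1=C(C(c2c(cccc2)C1=O)=O)O)C)<-[P:3](c1ccccc1)(C)C>>[Co:1]([CH2:4][CH2:6]C(C)(C)C1C(c2ccccc2C(C=1O)=O)=O)(<-[C-]#[O+])(<-[P:3](C)(C)c1ccccc1)<-[C-:5]#[O+]`. C6-H1 forms, and Co1-H1 and Co1-C6 pass into an agostic contact. The step is an insertion of an alkene into a cobalt-hydrogen bond that gives the linear alkyl. Before you read the drawing further, take its notation: an arrow in the drawing shows a ligand atom that lends electrons to the metal, and arrows from neighbouring carbons stand together for one side-on hold. The neural network potential OrbMol v2 supplied geometries and energies; OrbMol v2 aims to copy ωB97M-V/def2-TZVPD, and a small network trained at that level on similar steps corrected geometries and energies alike. What sits on the metal besides the hydride H1 and the alkene? At the start Co1 bears dimethylphenylphosphine and two carbon monoxide ligands. At the start P3 stands beside H1 on Co1, and at the end it still stands beside H1. The complex was computed as a singlet at all three points.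

The forecaster saw the drawing, the kind of step, the method and a note on the starting form, and no number. It reasoned that a saturated metal at the start gave way to an electron-poor alkyl with an open site, probably eased by a weak contact from a neighbouring carbon-hydrogen bond. The forecaster judged that the electron-rich phosphine made the hydride somewhat more hydridic, while P3 crowded the migrating hydrogen only modestly. It reasoned that the main cost was the turn of the alkene into line with the cobalt-hydrogen bond, a turn hindered by the fully substituted carbon on C6, with its methyl groups and large hydroxy-quinone ring. The forecaster expected that same bulk to weaken the alkene hold at the start and trim the barrier, yet it judged that the turn still added to the usual cost of a hydride shift. It reasoned that putting the metal on the unhindered terminal C4 relieved crowding, and that the bonds gained and lost almost cancelled, with strain relief and any weak contact tipping the balance slightly downhill. For the saddle point it expected a tight arrangement around Co1, H1 and C6, with the cobalt-hydrogen bond only modestly stretched and C6-H1 still long.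

What did the calculation find? Barriers are counted from the first minimum, as gas-phase electronic energy. The path climbs to a saddle point 7.1 kcal/mol above the start. A single initial conformer lies behind the barrier. Now the verdict on that figure: the guess of 13.0 kcal/mol for the barrier came out 5.9 kcal/mol too high. Counted from the finish, the same top gives a barrier that comes to 9.7 kcal/mol for the way back. Where does the step end? The second minimum sits 2.6 kcal/mol below the first. The forecast of -3.0 kcal/mol for end minus start was 0.4 kcal/mol too low.

Now follow the moving hydrogen through the step. At the top C6-H1 is 1.69 Å, at the finish 1.17 Å. The guess for C6-H1 at the saddle point, 1.65 Å, came out 0.04 Å too short. What happens to the bond it leaves? Co1-H1 is 1.47 Å at the outset, 1.49 Å at the top and 1.76 Å at the finish. On Co1-H1 at the transition state the forecaster gave 1.56 Å, which is 0.07 Å too long. And the carbon that takes it? Co1-C6 is 2.09 Å at the outset, 2.14 Å at the top and 2.22 Å at the finish. What of the carbon that takes the metal? Co1-C4 is 2.07 Å at the top and 1.95 Å at the finish. At the outset C6-C4 is 1.40 Å, at the top 1.40 Å, at the finish 1.50 Å. How do the other ligands respond? At the top Co1-P3 comes to 2.19 Å; it is 2.15 Å at the outset and 2.22 Å at the finish. At the top Co1-C5 comes to 1.76 Å; it is 1.80 Å at the outset and 1.75 Å at the finish. How far has the alkene turned? The alkene starts turned across the bond from Co1 to H1 and has not fully lined up at the saddle point. The angle C4-Co1-H1 measures 87° at the top. What does the metal still hold at the finish? The drawing leaves it out, but at the end H1 and C6 are still held by Co1, an agostic contact.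

What does this account leave open, as you read it? Zero-point energy is not part of the electronic energies, while a hydrogen moves in this step. Forms with the ligands rearranged were not computed. No other reactive group of the molecule was tested. Which carbon ends on cobalt was set by the drawing and not found by the calculation.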